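Which bonds have to be made here, and which have to give way, atom by atom? Read the drawing with me: `c1ccc([C:8]#[N+:3][S-:4])cc1.COC(=O)[CH:7]=[CH2:6]>>COC(=O)[C@H:7]1[S:4][N:3]=[C:8](c2ccccc2)[CH2:6]1`. As drawn, from left to right, this step is a 1,3-dipolar cycloaddition of a nitrile sulfide to an alkene.

Start on the left. You have the nitrile sulfide, with a phenyl ring on C8, a triple bond from C8 to N3, and a single bond from N3 to S4. Where are the formal charges? N3 carries the plus and S4 the minus. Its partner is methyl acrylate, a terminal alkene: C6 is the methylene end, double-bonded to C7, and C7 bears one hydrogen and the methyl ester group.

What is new on the right? Two bonds form: C8-C6 joins the nitrile carbon to the methylene end, and S4-C7 joins the sulfur to the carbon with the ester group. And what is gone? No atom leaves either molecule. C6-C7 drops to a single bond. C8-N3, drawn triple on the left, is drawn double on the right.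

What do you get? One neutral molecule with no formal charges, built on a five-membered ring of one sulfur, one nitrogen and three carbons. In that ring, S4 is bonded to both N3 and C7. C7 now has four different neighbours: S4, C6, the ester carbon and a hydrogen. The product is drawn with one configuration at that centre.

Reaction energies are differences between the separate, relaxed molecules of the two sides; the energies are electronic, in the gas phase; both levels are run on one set of geometries, from B3LYP-D3(BJ)/def2-SVP. This step's reaction energy reads -35.2 kcal/mol at B3LYP/def2-SVP and -43.7 kcal/mol at B3LYP-D3(BJ)/def2-SVP; that is a shift of -8.5 kcal/mol. Within the class, over 792 counted steps, the median shift is -10.1 kcal/mol and eight of ten fall between -11.9 kcal/mol and -8.1 kcal/mol; among those counted, this step lies inside that span. As to a further step of the class, take 10.1 kcal/mol off its reaction energy at B3LYP/def2-SVP to estimate the one at B3LYP-D3(BJ)/def2-SVP; the margin is 2.0 kcal/mol (how far the span above reaches from its median); such a margin covers the move from one level to the other and says nothing of the error left at the second. Applied to this step, the rule turns -35.2 kcal/mol into -45.3 kcal/mol (less 10.1 kcal/mol), where B3LYP-D3(BJ)/def2-SVP gives -43.7 kcal/mol, 1.6 kcal/mol away, inside the margin. B3LYP-D3(BJ)/def2-SVP puts this step's reaction energy too high: on the same geometries ωB97M-V/def2-TZVP gives -51.4 kcal/mol.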